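Which bonds are made and broken in the step `O=[S@@:7](c1ccccc1)[O:4][CH2:8][CH:6]=[CH2:5]>>O=[S@:7](c1ccccc1)([CH2:5][CH:6]=[CH2:8])=[O:4]`, and how does this step stand within its class?

C5-S7 has to form and C8-O4 has to break. The step drawn here, read from left to right, is a [2,3] rearrangement of an allyl sulfinate to an allyl sulfone. The reactant `[CH2:5]=[CH:6][CH2:8][O:4][S@@:7](=O)c1ccccc1` is the sulfinate. Its sulfur atom S7 carries a phenyl ring, a doubly bonded oxygen that bears no label, and O4 through a single bond, and has three neighbours. O4 links S7 to the allyl chain, which begins at the methylene carbon C8. C8 is joined to C6, a carbon with one hydrogen, and C6 stands in a double bond to the terminal methylene carbon C5. The product `[CH2:8]=[CH:6][CH2:5][S:7](=O)(=[O:4])c1ccccc1` is the sulfone, in which S7 has four neighbours: the phenyl ring, the unlabelled oxygen, O4 and C5. O4-S7 rises to a double bond. C5-C6 drops to a single bond, and C6-C8 rises to a double bond. In the product C5 is the methylene carbon on sulfur, and C8 is the terminal methylene carbon of the chain. At the transition state the reacting atoms S7, O4, C8, C6 and C5 form a ring of five atoms.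

A reaction energy is the difference between the reactant and the product, each at its lowest located minimum; one set of geometries, optimised at B3LYP-D3(BJ)/def2-SVP, serves both levels; electronic energies in the gas phase are used throughout. For this step the calculation gives a reaction energy of -11.7 kcal/mol at M06-2X/def2-TZVP and of -13.6 kcal/mol at ωB97M-V/def2-TZVP: the reaction energy shifts by -1.9 kcal/mol. For this class (97 counted steps), the same change of level shifts the reaction energy by -2.1 kcal/mol in the median, by -2.4 kcal/mol to -1.8 kcal/mol in eight of ten; among those counted, this step lies inside that span. Given a further step of the class, the class's rule gives its reaction energy at ωB97M-V/def2-TZVP as the one at M06-2X/def2-TZVP less 2.1 kcal/mol, allowing 0.3 kcal/mol, as far as that span reaches from the median; what the margin covers is the shift's spread among the counted steps, not the error of either level. This step by the rule: -11.7 kcal/mol less 2.1 kcal/mol comes to -13.8 kcal/mol; the value computed at ωB97M-V/def2-TZVP is -13.6 kcal/mol; 0.2 kcal/mol apart, inside the margin.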